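In `CC(=O)[C@@]1(C)C[C@:1]2(C)[N:2]=[N:9][C@H:8]1[N:3]=[N:5]2>>CC(=O)[C@@]1(C)C[C:1](C)=[N:2][N:9]=[CH:8]1.[N:3]#[N:5]`, two bonds have to break, C1-N5 and N3-C8, and no pair of separate atoms has to join. The remaining changes lie in bonds already present: C1-N2 rises to a double bond, C8-N9 rises to a double bond, N9-N2 drops to a single bond, and the N5-N3 double bond ends as the triple bond of dinitrogen. C1 bears a methyl group and C8 a hydrogen. The organic product is drawn as a six-membered ring, with an acetyl group and a methyl group on one carbon. As drawn, from left to right, this step is a retro-Diels-Alder loss of dinitrogen from the bicyclic adduct of an azine and an alkene. How high is the saddle point that separates the bicycle from these products? How far does that number move with the kind of energy, and how far with the level of theory?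

What follows is electronic energy at ωB97M-V/def2-TZVP on geometries from B3LYP-D3(BJ)/def2-SVP in the gas phase wherever nothing else is named, with each barrier counted from the reactant at its lowest located minimum. This step has to pass a barrier in electronic energy above the reactant at its lowest located minimum at ωB97M-V/def2-TZVP//B3LYP-D3(BJ)/def2-SVP in the gas phase that comes to 12.6 kcal/mol. The bare electronic energy is the starting point for the other kinds. Next in the series comes a barrier in electronic energy with zero-point energy above the reactant at its lowest located minimum at ωB97M-V/def2-TZVP//B3LYP-D3(BJ)/def2-SVP in the gas phase that comes to 10.7 kcal/mol. Going from electronic energy to electronic energy with zero-point energy at B3LYP-D3(BJ)/def2-SVP in the gas phase lowers the barrier, counted from the reactant at its lowest located minimum, by 1.9 kcal/mol. The series continues with a barrier in enthalpy above the reactant at its lowest located minimum at ωB97M-V/def2-TZVP//B3LYP-D3(BJ)/def2-SVP in the gas phase that comes to 11.0 kcal/mol. Going from electronic energy to enthalpy at B3LYP-D3(BJ)/def2-SVP in the gas phase lowers the barrier, counted from the reactant at its lowest located minimum, by 1.6 kcal/mol.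

The free energy of activation is the difference in free energy between the saddle point and the starting minimum at a given temperature and standard state, the quantity that enters the rate constant of transition-state theory. For this step the calculation has a barrier in free energy (harmonic, 1 atm) above the reactant at its lowest located minimum at ωB97M-V/def2-TZVP//B3LYP-D3(BJ)/def2-SVP in the gas phase that comes to 10.4 kcal/mol. Going from electronic energy to free energy (harmonic, 1 atm) at B3LYP-D3(BJ)/def2-SVP in the gas phase lowers the barrier, counted from the reactant at its lowest located minimum, by 2.2 kcal/mol. Two settings remain within the free energy, the standard state and the treatment of low modes. For the standard state, the step shows a barrier in free energy (harmonic, 1 M) above the reactant at its lowest located minimum at ωB97M-V/def2-TZVP//B3LYP-D3(BJ)/def2-SVP in the gas phase that comes to 10.4 kcal/mol. For the low modes, it shows a barrier in free energy (low modes after Grimme, 1 atm) above the reactant at its lowest located minimum at ωB97M-V/def2-TZVP//B3LYP-D3(BJ)/def2-SVP in the gas phase that comes to 10.4 kcal/mol. With both settings in place, the step has a barrier in free energy (low modes after Grimme, 1 M) above the reactant at its lowest located minimum at ωB97M-V/def2-TZVP//B3LYP-D3(BJ)/def2-SVP in the gas phase that comes to 10.4 kcal/mol.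

The second question comes next. Keeping the structures of the saddle point and of the minima on both sides as B3LYP-D3(BJ)/def2-SVP gave them, the barrier in electronic energy above the reactant at its lowest located minimum in the gas phase is 9.8 kcal/mol at B3LYP-D3(BJ)/def2-SVP, 9.6 kcal/mol at B3LYP-D3(BJ)/6-31G(d), 8.3 kcal/mol at B3LYP-D3(BJ)/def2-TZVP, 13.2 kcal/mol at PBE0-D3(BJ)/def2-SVP and 12.6 kcal/mol at ωB97M-V/def2-TZVP. Each of these levels can then be set against the level of the geometries. Set against B3LYP-D3(BJ)/def2-SVP, B3LYP-D3(BJ)/6-31G(d)//B3LYP-D3(BJ)/def2-SVP moves the barrier, counted from the reactant at its lowest located minimum, by 0.2 kcal/mol, which counts as about the same, both in electronic energy in the gas phase. Set against B3LYP-D3(BJ)/def2-SVP, B3LYP-D3(BJ)/def2-TZVP//B3LYP-D3(BJ)/def2-SVP lowers the barrier, counted from the reactant at its lowest located minimum, by 1.5 kcal/mol, both in electronic energy in the gas phase. Set against B3LYP-D3(BJ)/def2-SVP, PBE0-D3(BJ)/def2-SVP//B3LYP-D3(BJ)/def2-SVP raises the barrier, counted from the reactant at its lowest located minimum, by 3.4 kcal/mol, both in electronic energy in the gas phase.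

Past the saddle point the path ends in the two products, with a reaction energy of -39.4 kcal/mol in electronic energy between the minima at the two ends of the path at ωB97M-V/def2-TZVP//B3LYP-D3(BJ)/def2-SVP in the gas phase. Beside it stands a reaction energy of -37.2 kcal/mol in electronic energy between the minima at the two ends of the path at B3LYP-D3(BJ)/def2-SVP in the gas phase.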